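Start with what the drawing actually shows: `C[SiH:5](C)[O:4]/[CH:8]=[CH:6]\[CH:9]=[N:3]\c1ccc(C#N)cc1>>C[SiH:5](C)[N:3](c1ccc(C#N)cc1)/[CH:9]=[CH:6]\[CH:8]=[O:4]`. On the left, O4 carries a silicon atom, Si5, which bears two methyl groups and one hydrogen. O4 sits on C8, and the chain runs on through C6 and C9 to N3, which carries an aryl ring with a cyano group opposite the nitrogen. On the right, Si5 sits on N3 beside that aryl ring, and O4 is the end of the chain, double-bonded to C8.

As drawn, from left to right, this step is a 1,5-shift of a silyl group from oxygen to nitrogen.

What has to change? N3-Si5 forms and O4-Si5 breaks. C9-C6 rises to a double bond and C8-O4 rises to a double bond, while N3-C9 drops to a single bond and C6-C8 drops to a single bond. That much the drawing settles, and nothing further. How high is the saddle point between the two minima? What happens to that figure when the structures stay fixed and the energies are taken at another level? And where does the step end?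

A height means nothing until its terms are fixed. The level is ωB97M-V/def2-TZVP//B3LYP-D3(BJ)/def2-SVP in the gas phase and the energies are given in electronic energy, unless something else is named; a barrier is counted from the reactant at its lowest located minimum. On those terms the calculation finds a barrier of 7.3 kcal/mol in electronic energy above the reactant at its lowest located minimum at ωB97M-V/def2-TZVP//B3LYP-D3(BJ)/def2-SVP in the gas phase.

Does that figure belong to the saddle point alone, or to the method as well? A sceptic asks to see the same structures treated in several ways. Keeping the structures of the saddle point and of the minima on both sides as B3LYP-D3(BJ)/def2-SVP gave them, the barrier in electronic energy above the reactant at its lowest located minimum in the gas phase is 8.4 kcal/mol at B3LYP-D3(BJ)/def2-SVP, 8.8 kcal/mol at M06-2X/6-311+G(d,p), 7.5 kcal/mol at M06-2X/6-31G(d) and 7.3 kcal/mol at ωB97M-V/def2-TZVP. How big is each move, measured from the level that supplied the geometries? Set against B3LYP-D3(BJ)/def2-SVP, M06-2X/6-311+G(d,p)//B3LYP-D3(BJ)/def2-SVP moves the barrier, counted from the reactant at its lowest located minimum, by 0.4 kcal/mol, which counts as about the same, both in electronic energy in the gas phase. Set against B3LYP-D3(BJ)/def2-SVP, M06-2X/6-31G(d)//B3LYP-D3(BJ)/def2-SVP moves the barrier, counted from the reactant at its lowest located minimum, by 0.9 kcal/mol, which counts as about the same, both in electronic energy in the gas phase.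

One question remains: where does the step lead? The step ends in a reaction energy in electronic energy between the minima at the two ends of the path at ωB97M-V/def2-TZVP//B3LYP-D3(BJ)/def2-SVP in the gas phase that comes to 3.2 kcal/mol. The step has a reaction energy in electronic energy between the minima at the two ends of the path at B3LYP-D3(BJ)/def2-SVP in the gas phase that comes to 3.3 kcal/mol.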